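The question is how far along its path the saddle point of the step below lies, and where that place stands among the steps of its class. As drawn, the step is `CC[C:3]1=[C:4](OC)[CH2:6][O:1][C:2](=O)[CH2:9]1>>CC[C:3]([C:4](OC)=[CH2:6])=[CH2:9].O=[C:2]=[O:1]`. The reactant `CC[C:3]1=[C:4](OC)[CH2:6][O:1][C:2](=O)[CH2:9]1` has a six-membered ring of five carbons and one oxygen. C3 carries an ethyl group and C4 a methoxy group, and C3 and C4 are the two ends of the ring double bond. C2 is the carbonyl carbon of the ring's ester group: it bears the exocyclic oxygen and is bonded to the ring oxygen O1. C6 is a methylene group that stands between C4 and O1, so the methoxy-bearing carbon is its neighbour. C9 is a methylene group that stands between C3 and C2, so it has the ethyl-bearing carbon on one side and the carbonyl carbon on the other. Besides these ring bonds, C6 and C9 bear hydrogens alone.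

As drawn, from left to right, this step is a retro-hetero-Diels-Alder loss of carbon dioxide from a 3,6-dihydro-2-pyranone to a diene.

Two single bonds of the ring break: C9-C2 breaks and C6-O1 breaks. These two bonds lie on either side of the pair O1 and C2, so this pair leaves the ring with the carbonyl oxygen on C2 as `O=[C:2]=[O:1]`, carbon dioxide. In that molecule O1-C2 rises to a double bond, and C2 is bonded to two oxygens. The four carbons C9, C3, C4 and C6 stay linked in one chain, which is the diene `[CH2:9]=[C:3](CC)[C:4](=[CH2:6])OC`. In this chain C9-C3 rises to a double bond, C4-C6 rises to a double bond, and C3-C4 drops to a single bond. C9 and C6 are now the methylene ends of the diene, the ethyl group stays on C3, and the methoxy group stays on C4.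

Energies are electronic, at B3LYP-D3(BJ)/def2-SVP in the gas phase, counted from the minimum at the reactant end of the path; how far a bond has come means the share made of its change in Wiberg bond order between the path's two ends. The barrier comes to 36.4 kcal/mol, the reaction energy to -5.1 kcal/mol. The saddle point has C9-C2 at 1.70 Å (bond order 0.70) and C6-O1 at 2.18 Å (bond order 0.29). There the two breaking bonds have come 48% of their way on the mean; in its class, 409 steps computed alike, the median is 53% and eight of ten lie between 50% and 56%: this step lies under the lower end of that span. Halved at the median of their reaction energies, -0.4 kcal/mol, these steps show a median of 53% at the saddle points of the half with the lower reaction energies and of 54% in the other half: within a point of each other: in this class the two halves do not part; this step is of the half with the lower reaction energies. Three classes computed alike, in the order of their median reaction energies, each with that median and with the median of how far the bonds have come at its saddle points: a 1,3-dipolar cycloaddition of a nitrile sulfide to an alkyne, 205 steps: -75.4 kcal/mol, 18%; a [3,3]-sigmatropic rearrangement of an allylic cyanate or thiocyanate to an isocyanate or isothiocyanate, 162 steps: -29.8 kcal/mol, 38%; this step's class, 409 steps: -0.4 kcal/mol, 53%. In 0 of every 100 steps of this step's class the bond that stands in C9-C2's place is further along at the saddle point than the one in C6-O1's, in 100 the other way round; in 0 the two are level or no call can be made; in this step C6-O1 is the further along. Within 3 points of the median of this step's class: there lie eight of ten or more of its steps, and so much a next step of the class has to allow for.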